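How far does the barrier for breaking up this ring depend on the level of theory?

Let us begin with the drawing, `O=[c:8]1[o:1][c:6](C2CC2)[n:5][s:2]1>>O=[C:8]=[O:1].C1CC1[C:6]#[N+:5][S-:2]`. The reactant `O=[c:8]1[o:1][c:6](C2CC2)[n:5][s:2]1` is a five-membered ring. C8 carries the carbonyl oxygen and is bonded to O1 and S2. C6 carries the cyclopropyl group and is bonded to O1 and N5, and N5 is bonded to S2. The step breaks two ring bonds, C6-O1 and S2-C8. The carbon and both oxygens leave as `O=[C:8]=[O:1]`, in which C8-O1 is a double bond. The cyclopropyl group remains on C6 in `[S-:2][N+:5]#[C:6]C1CC1`, which is drawn with a triple bond C6-N5, a positive formal charge on N5 and a negative one on S2.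

The saddle point of this step and the minima on both sides were optimised at B3LYP-D3(BJ)/def2-SVP in gas phase. Every other level here is a single point on those geometries. What, then, does each other level do to the barrier of this one saddle point? Which way does each shift go, and by how much? How high is the barrier at each level?

One convention covers the energies ahead: barriers are counted from the reactant at its lowest located minimum; unless something else is named they are given in electronic energy, in the gas phase, at B3LYP-D3(BJ)/def2-SVP.

Start with the level that carries the same functional name, here without the dispersion term: set against B3LYP-D3(BJ)/def2-SVP, B3LYP/def2-SVP//B3LYP-D3(BJ)/def2-SVP moves the barrier, counted from the reactant at its lowest located minimum, by 0.1 kcal/mol, which counts as about the same, both in electronic energy in the gas phase. Next on our list stands a level with another functional name and another basis set: set against B3LYP-D3(BJ)/def2-SVP, PBE0-D3(BJ)/def2-TZVP//B3LYP-D3(BJ)/def2-SVP raises the barrier, counted from the reactant at its lowest located minimum, by 5.9 kcal/mol, both in electronic energy in the gas phase. The remaining level has a name and a basis set of its own again: set against B3LYP-D3(BJ)/def2-SVP, ωB97X-D/6-311+G(d,p)//B3LYP-D3(BJ)/def2-SVP raises the barrier, counted from the reactant at its lowest located minimum, by 2.5 kcal/mol, both in electronic energy in the gas phase.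

Now the barriers themselves, in the same order of levels, headed by the geometry's own level. With the saddle point and the minima on both sides kept as optimised at B3LYP-D3(BJ)/def2-SVP, the barrier in electronic energy above the reactant at its lowest located minimum in the gas phase comes to 34.1 kcal/mol at B3LYP-D3(BJ)/def2-SVP, 34.2 kcal/mol at B3LYP/def2-SVP, 40.0 kcal/mol at PBE0-D3(BJ)/def2-TZVP and 36.6 kcal/mol at ωB97X-D/6-311+G(d,p).

There remains the energy of the whole step, from the ring to its two separate products, at the same four levels. The calculation arrives at a reaction energy in electronic energy between the separate, relaxed molecules of the two sides at B3LYP-D3(BJ)/def2-SVP in the gas phase that comes to 16.2 kcal/mol. Next on the list stands a reaction energy in electronic energy between the separate, relaxed molecules of the two sides at B3LYP/def2-SVP//B3LYP-D3(BJ)/def2-SVP in the gas phase that comes to 11.5 kcal/mol. The third entry is a reaction energy in electronic energy between the separate, relaxed molecules of the two sides at PBE0-D3(BJ)/def2-TZVP//B3LYP-D3(BJ)/def2-SVP in the gas phase that comes to 22.5 kcal/mol. The list closes with a reaction energy in electronic energy between the separate, relaxed molecules of the two sides at ωB97X-D/6-311+G(d,p)//B3LYP-D3(BJ)/def2-SVP in the gas phase that comes to 15.3 kcal/mol.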